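`Cn1[cH:7][cH:5][cH:9][c:6]1N`

An amino group on C6, a methyl group on the ring nitrogen that links C6 to C7, and one hydrogen each on C7, C5 and C9: that is what stands on and next to the reacting atoms in `Cn1[cH:7][cH:5][cH:9][c:6]1N>>CN1[C@@H:7]2[CH:5]=[CH:9][C@:6]12N`. The steps of its class are taken from two public data sets and computed anew: those in which the same pattern of bonds between the same elements forms, breaks and changes in order.

The starting material is a pyrrole: a five-membered ring of one nitrogen and four carbons, running from the nitrogen through C7, C5 and C9 to C6 and back to the nitrogen. Drawn with localised double bonds, it has one between C7 and C5 and another between C9 and C6, and a single bond joins C5 to C9. The nitrogen carries its methyl group and has three bonds, all single, to carbon. C6 bears the amino group and no hydrogen, while C7 bears a hydrogen. C7 and C6 are the two ring carbons that flank the nitrogen, and in the reactant they are not bonded to each other.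

Four bonds change in this step, all among the ring carbons. C7-C6 forms. C7-C5 drops to a single bond. C9-C6 drops to a single bond. C5-C9 rises to a double bond. No bond breaks, and no atom arrives or leaves: reactant and product are isomers.

The product has two rings that share the new C7-C6 bond: a three-membered ring of the nitrogen, C7 and C6, and a four-membered ring of C7, C5, C9 and C6 that holds the one remaining double bond. C7 now bears the nitrogen, a hydrogen, C5 and C6; C6 bears the nitrogen, the amino group, C9 and C7.

Both barriers are electronic energies in the gas phase, counted from the minimum at the reactant end of the path, on geometries from B3LYP-D3(BJ)/def2-SVP. This step's barrier is 95.6 kcal/mol at M06-2X/def2-TZVP and 94.8 kcal/mol at ωB97M-V/def2-TZVP: it moves by -0.8 kcal/mol. Of its class 60 steps are computed alike: for them that move has a median of -1.2 kcal/mol, and eight of ten lie between -1.9 kcal/mol and -0.7 kcal/mol: this step lies inside that span. Add the class's median to a barrier at M06-2X/def2-TZVP: in eight of ten or more of these steps the sum lay within 0.7 kcal/mol of the barrier at ωB97M-V/def2-TZVP; on a next step of the class allow for as much. For this step the sum is 94.4 kcal/mol and the barrier at ωB97M-V/def2-TZVP 94.8 kcal/mol: 0.4 kcal/mol apart, within the allowance; without the median added the miss is 0.8 kcal/mol; this step is one of the 60 steps counted.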